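`c1ccc([C:5]#[N+:8][S-:2])cc1.COC(=O)OC[C:6]#[CH:7]`

Two bonds have to be made, C5-C7 and S2-C6, and the drawing that demands them is `c1ccc([C:5]#[N+:8][S-:2])cc1.COC(=O)OC[C:6]#[CH:7]>>COC(=O)OC[c:6]1[s:2][n:8][c:5](-c2ccccc2)[cH:7]1`. As drawn, from left to right, this step is a 1,3-dipolar cycloaddition of a nitrile sulfide to an alkyne. Partner A is `[S-:2][N+:8]#[C:5]c1ccccc1`, which bears S2, C5 and N8, and partner B is `[CH:7]#[C:6]COC(=O)OC`, which bears C6 and C7.

Read along partner A: S2 is bonded to N8, N8 is bonded to C5, and C5 carries a phenyl ring. In partner B, C7 is the alkyne end with its hydrogen, and C6 carries a methylene group that leads on to the methyl carbonate. The two new bonds close a five-membered ring. C5-N8 and C7-C6 are drawn as triple bonds in the partners and as ring bonds in the product, and the drawing shows no bond breaking outright.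

The drawing leaves several things open. Is there an intermediate on the way? How far have the new bonds come at the saddle point? Which partner gives up electrons? What does it cost to bend each partner? How high is the climb, and where does it end?

The intermediate comes first, as the other answers depend on it. The path runs in one stage. Distances are the plainest thing to ask for next. The optimised saddle point has lengths of 2.26 Å for C5-C7 and 2.79 Å for S2-C6 at the transition state. The finished ring has C5-C7 measuring 1.44 Å at the product end of the path and S2-C6 measuring 1.73 Å.

A distance alone leaves open how much bonding exists across it. Charges are IAO charges and bond orders are Wiberg bond orders in the IAO basis, at B3LYP-D3(BJ)/def2-SVP. The bond order of C5-C7 at the transition state, 0.24, and that of S2-C6, 0.20, are about the same. How far is that on the way to the product? The two forming bonds have made 18% of their change in bond order on average at the transition state, and the saddle point is early. What of the two drawn triple bonds at this point? The calculation has a bond order of 2.16 for C5-N8 at the transition state and a bond order of 2.62 for C7-C6.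

Which way has charge moved by then? Partner A has given up 0.05 e of charge at the transition state, and partner B has taken up 0.05 e of charge at the transition state. The sulfur end of partner A is one place to check, with S2 with a charge of -0.12 e at the reactant end of the path and then S2 with a charge of 0.02 e at the transition state. What do the frontier orbitals offer? The gap from the HOMO of partner A to the LUMO of partner B at B3LYP-D3(BJ)/def2-SVP, 6.0 eV, is larger than the gap from the HOMO of partner B to the LUMO of partner A at B3LYP-D3(BJ)/def2-SVP, 5.7 eV.

Now the height of the climb. The setting, unless another is named: electronic energy, ωB97M-V/def2-TZVP//B3LYP-D3(BJ)/def2-SVP, the gas phase, with a barrier measured from the complex of the two partners. The calculation gives a barrier of 17.3 kcal/mol at ωB97M-V/def2-TZVP//B3LYP-D3(BJ)/def2-SVP in the gas phase, in electronic energy, above the complex of the two partners.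

What does the bending cost each partner? The electronic distortion energy of partner B at B3LYP-D3(BJ)/def2-SVP in the gas phase, 6.6 kcal/mol, is smaller than that of partner A, 12.7 kcal/mol. The bonding between the bent partners has to be counted against that cost. The 12.7 kcal/mol of electronic energy to distort partner A, the 6.6 kcal/mol of electronic energy to distort partner B and the electronic interaction energy of -14.5 kcal/mol between them add up to the barrier of 4.8 kcal/mol in electronic energy above the separated molecules at B3LYP-D3(BJ)/def2-SVP in the gas phase.

Where does the step end? The path closes with a reaction energy of -79.0 kcal/mol at ωB97M-V/def2-TZVP//B3LYP-D3(BJ)/def2-SVP in the gas phase, in electronic energy, between the minima at the two ends of the path.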